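`C[C:9]1=[N+:1]([O-:4])CCC1.C[C:2]([N+](=O)[O-])=[CH2:7]`

Notes to self on this one. Follow the ring of five atoms, N1, O4, C2, C7 and C9, in `C[C:9]1=[N+:1]([O-:4])CCC1.C[C:2]([N+](=O)[O-])=[CH2:7]>>C[C@:9]12CCC[N:1]1[O:4][C@@:2](C)([N+](=O)[O-])[CH2:7]2`. The step drawn here, read from left to right, is a 1,3-dipolar cycloaddition of a nitrone to an alkene. Partner A is `C[C:9]1=[N+:1]([O-:4])CCC1`, which bears N1, O4 and C9, and partner B is `[CH2:7]=[C:2](C)[N+](=O)[O-]`, which bears C2 and C7.

Reading the drawing: partner A is itself a ring of five atoms, made of N1, C9 and three methylene carbons. N1 carries the positive formal charge, O4 the negative one, and C9 bears a methyl group. In partner B, C7 is a methylene end, double bonded to C2, and C2 bears a methyl group and the nitro group. Two bonds form, C9-C7 and O4-C2. C9-N1 drops to a single bond, and C7-C2 drops to a single bond. In the product the old ring and the new one share the bond between N1 and C9, and neither C9 nor C2 carries a hydrogen.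

Open questions. Does one new bond get going before the other? Is there an intermediate along the way? Which partner gives electrons, and what does each pay to be bent into shape?

Start with the geometry. The endo transition state has C9-C7 at 2.01 Å and O4-C2 at 2.21 Å at the transition state. The product end of the path has a C9-C7 distance of 1.55 Å at the product end of the path and an O4-C2 distance of 1.41 Å.

Distances alone leave the progress of each bond open. Bond orders and charges come next: the charges are IAO charges and the bond orders are of Wiberg's kind, in the IAO basis, at B3LYP-D3(BJ)/def2-SVP. Which new bond has come further? The bond order of O4-C2 at the transition state, 0.27, is smaller than that of C9-C7, 0.49. Measured against the whole change, C9-C7 stands at 51% of its change in bond order at the transition state, and O4-C2 stands at 27% of its change in bond order. As for the sequence, along the path C9-C7 changes before O4-C2. Does anything stop along the way? The path runs in one stage. Where on the path does the saddle point lie? On average the two forming bonds stand at 39% of their change in bond order at the transition state, and this is an early transition state. And the two drawn double bonds, C9-N1 and C7-C2? The structure holds a bond order of 1.23 for C9-N1 at the transition state and a bond order of 1.40 for C7-C2.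

Which way does charge go? Partner A has given up 0.15 e of charge at the transition state, and partner B has taken up 0.15 e of charge at the transition state.

Now energies: What follows is enthalpy at ωB97X-D/def2-SVP on geometries from B3LYP-D3(BJ)/def2-SVP in the gas phase, with each barrier counted from the separated molecules, wherever nothing else is named. What does it cost to bend each partner into its shape at the saddle point? The electronic distortion energy of partner B at B3LYP-D3(BJ)/def2-SVP in the gas phase, 11.6 kcal/mol, is smaller than that of partner A, 17.8 kcal/mol. Set beside these costs is an electronic interaction energy of -29.0 kcal/mol between the two distorted partners at the transition state at B3LYP-D3(BJ)/def2-SVP in the gas phase.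

How high is the climb? The calculation finds a 3.4 kcal/mol barrier above the separated molecules, in enthalpy at ωB97X-D/def2-SVP//B3LYP-D3(BJ)/def2-SVP in the gas phase. And where does the step end? The two sides are separated by a reaction energy that comes to -33.9 kcal/mol between the separate, relaxed molecules of the two sides, in enthalpy at ωB97X-D/def2-SVP//B3LYP-D3(BJ)/def2-SVP in the gas phase.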